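`Br[C:9]([CH:4]=[CH2:5])=[CH2:2].O=[N+]([O-])[C:6]#[C:7]C(F)(F)F>>O=[N+]([O-])[C:6]1=[C:7](C(F)(F)F)[CH2:2][C:9](Br)=[CH:4][CH2:5]1`

`C[C:9]([CH:4]=[CH2:5])=[CH2:2].O=[N+]([O-])[C:6]#[C:7]C(F)(F)F>>C[C:9]1=[CH:4][CH2:5][C:6]([N+](=O)[O-])=[C:7](C(F)(F)F)[CH2:2]1`

The two reactions drawn here belong to one class: read from left to right, each is a Diels-Alder reaction with an alkyne as the dienophile.

The two drawings differ at one spot: C9 of the diene carries a bromine atom in the bromo member and a methyl group in the methyl member. The rest is common to both. The diene is a chain of four carbons in the order C2, C9, C4, C5, and both ends of the chain are methylene groups. Its partner is an alkyne whose two triple-bonded carbons are C6, bearing a nitro group, and C7, bearing a trifluoromethyl group. In both members two bonds form: C5-C6 joins one diene end to the nitro-bearing carbon, and C2-C7 joins the other end to the carbon with the trifluoromethyl group. No bond breaks outright. C9-C2 drops to a single bond, and so does C5-C4. C4-C9 rises to a double bond, and C6-C7 goes from a triple to a double bond. The changed group sits on C9, which forms neither new bond; C9 stands next to C2, which forms one. Each product is a six-membered carbon ring with two ring double bonds, kept apart by two ring methylene groups. The bromine atom or methyl group stays on its ring carbon, as do the nitro and trifluoromethyl groups.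

A gap is called only where it is larger than 1.0 kcal/mol; for either member a barrier is the height above the separated molecules; one set of geometries, from B3LYP-D3(BJ)/def2-SVP, serves both kinds of energy, and the harmonic frequencies come from there too; the numbers compared are barriers at B3LYP-D3(BJ)/def2-SVP in the gas phase; a zero-point-corrected energy holds the electronic energy and the zero-point energy of the harmonic vibrations.

In electronic energy one finds a barrier of 4.1 kcal/mol for the bromo member and of 2.2 kcal/mol for the methyl member: the methyl member has the lower barrier, by 1.9 kcal/mol.

The bromo member's barrier stands at 5.0 kcal/mol and the methyl member's at 3.0 kcal/mol in the zero-point-corrected energy; the methyl member's is the lower by 2.0 kcal/mol.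

The bromo member's barrier moves by +0.9 kcal/mol from electronic energy to the zero-point-corrected energy, the methyl member's by +0.8 kcal/mol; the gap between the two, counted as the methyl member's barrier less the bromo member's, changes from -1.9 kcal/mol to -2.0 kcal/mol, by 0.1 kcal/mol.

Taking the counted pairs of the class together, 97 pairs of 133 reactions, a gap moves by 0.1 kcal/mol in the median where a barrier moves by 1.1 kcal/mol (sizes alone), and by 0.3 kcal/mol or less in eight pairs of ten; among the 62 pairs with a called gap in electronic energy the order is the same in the zero-point-corrected energy for 61, the other way round for none and too close to call for 1; this pair is one of those counted.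

Where a further pair of the class comes in, the gap in the zero-point-corrected energy is estimated as the gap in electronic energy, plus or minus 0.3 kcal/mol in eight cases of ten; a barrier by itself moves by 1.1 kcal/mol in the median, at least twice as far as a gap (0.1 kcal/mol); these numbers leave aside how near the harmonic treatment comes to the truth.

Here the gap moves by 0.1 kcal/mol, which is within the allowance of 0.3 kcal/mol; and the order stands: the lower barrier is the methyl member's in electronic energy and in the zero-point-corrected energy.

How often such an estimate holds was counted on some computed cases of the class; for further cases it may hold less often.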